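`C[C:2](=[O:1])[C@H:9](c1ccoc1)[SiH:3](C)C>>C/[C:2]([O:1][SiH:3](C)C)=[CH:9]/c1ccoc1`

`CC(=O)[CH:9]([C:2](C)=[O:1])[SiH:3](C)C>>CC(=O)/[CH:9]=[C:2](/C)[O:1][SiH:3](C)C`

Read from left to right, both reactions drawn here are of one class: each is a 1,3-shift of a silyl group from carbon to oxygen.

The single change between the two structures is the group on C9: a 3-furyl ring in the 3-furyl member, an acetyl group in the acetyl member. Each reactant is a methyl ketone, with C2 carrying a methyl group and doubly bonded to O1. C2 is joined to C9, and C9 also carries one hydrogen and a dimethylsilyl group, bonded through Si3. The hydrogen and the two methyl groups on Si3 stay there throughout. In both members the Si3-O1 bond forms and the Si3-C9 bond breaks. C9-C2 rises to a double bond and C2-O1 drops to a single bond. The changed group stands directly on a reacting atom: C9, the carbon that gives up silicon. The 3-furyl group is a five-membered ring with one oxygen, attached through a ring carbon. The acetyl group is the same unit as the one holding C2 and O1, so C9 in that reactant stands between two carbonyl carbons. Its oxygen takes no part in the bond changes as drawn. Each product is a silyl enol ether: O1 carries the dimethylsilyl group, C2 keeps its methyl group, and C9 keeps its hydrogen and the varied group.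

Both kinds of energy are computed on one set of geometries, optimised at B3LYP-D3(BJ)/def2-SVP, with the harmonic frequencies from there; the level B3LYP-D3(BJ)/def2-SVP and the gas phase apply to every barrier here; a barrier means, for both members, the height above the reactant at its lowest located minimum; which barrier is the lower is said only for gaps over 1.0 kcal/mol; 298.15 K and 1 atm, ideal gas, are the conditions of the free energies.

In electronic energy, the 3-furyl member has a barrier of 35.2 kcal/mol and the acetyl member one of 27.6 kcal/mol; the acetyl member's is the lower by 7.6 kcal/mol.

In free energy one finds a barrier of 33.9 kcal/mol for the 3-furyl member and of 27.3 kcal/mol for the acetyl member; between the two lies a gap of 6.6 kcal/mol, the acetyl member being the lower.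

The barriers move by -1.3 kcal/mol for the 3-furyl member and by -0.3 kcal/mol for the acetyl member between electronic energy and free energy; the gap between the two, counted as the acetyl member's barrier less the 3-furyl member's, changes from -7.6 kcal/mol to -6.6 kcal/mol, by 1.0 kcal/mol.

Among 196 counted pairs that 185 reactions of the class form, barriers move by 0.4 kcal/mol in the median, gaps by 0.5 kcal/mol, each taken without its sign; in eight of ten pairs the gap moves by 0.9 kcal/mol at most; counted over the 127 pairs whose gap is called in electronic energy: the same order in free energy in 105, the other order in none, too close to call in 22; this pair is one of those counted.

If a further pair of this class is in question, the estimate of the gap in free energy is the gap in electronic energy, to within 0.9 kcal/mol in eight cases of ten; the barriers themselves move no further in this class: 0.4 kcal/mol in the median against 0.5 kcal/mol; the 0.9 kcal/mol comes from the spread of the gaps' moves and says nothing of the error of the harmonic treatment.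

The gap of this pair moves by 1.0 kcal/mol, which lies beyond the 0.9 kcal/mol that covers eight cases of ten; the order of the two holds, with the acetyl member the lower in electronic energy as in free energy.

How often such an estimate holds was counted on some computed cases of the class; for further cases it may hold less often.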